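The bonds that form and break all sit at the cobalt centre: `[CoH:4]<-1(<-[C-:2]#[O+])(<-[C-]#[O+])(<-[CH:3](=[CH2:6]1)Cc1ccccc1NCC1=NCCN1)<-[P:1](C)(c1ccccc1)C>>[Co:4](<-[P:1](c1ccccc1)(C)C)([C@@H:3](Cc1c(cccc1)NCC1NCCN=1)[CH3:6])(<-[C-]#[O+])<-[C-:2]#[O+]`. C6-H4 forms while Co4-H4 and Co4-C6 turn into an agostic contact. As drawn, the step is an insertion of an alkene into a cobalt-hydrogen bond that gives the branched alkyl. The ligands on Co4 at the start include dimethylphenylphosphine and two carbon monoxide ligands. The same metal also holds the hydride H4 and the side-on terminal alkene C3-C6, and C3 bears a benzyl group whose ring carries, next to the benzylic carbon, an amino nitrogen leading through a methylene to an imidazoline ring. Energies and geometries stem from the neural network potential OrbMol v2; OrbMol v2 aims to copy ωB97M-V/def2-TZVPD, and a small network taught at this level on like steps corrected energies and geometries alike. All three points were calculated as singlets.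

The forecaster had the structures, the type of step, the method and a remark on the start, and no number. It reasoned that the alkene had to turn about its axis to bring C6 to H4, at the price of some back-donation from the metal, and that the two carbon monoxide ligands left the alkene fairly weakly held, with the donating phosphine partly compensating. The forecaster judged the hydrogen transfer itself easy, H4 being small and its bonding orbital non-directional. It placed the cost mainly in the turn, in crowding between P1 and the substituted end of the alkene, and in forming a secondary alkyl at C3. It expected the long benzylic arm to matter little, perhaps adding weak contacts. For the finish it pictured an electron-short alkyl in which a new carbon-hydrogen bond and a cobalt-carbon bond replaced the metal-hydride bond and the side-on hold, with an agostic contact from the new methyl group, or a contact with the arm, partly repaying the lost saturation. It reasoned that strain in the branched alkyl would leave the step slightly uphill. The forecaster pictured the saddle point as a fairly late-looking hydride shift, still bound to the metal, with H4 staying near cobalt and the new carbon-hydrogen bond still long.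

Barriers are counted from the starting form, as gas-phase electronic energy. The computation yields an activation barrier of 12.4 kcal/mol. A single starting conformer underlies the barrier. On the barrier the forecaster gave 13.0 kcal/mol, which is 0.6 kcal/mol too high. The step ends 1.9 kcal/mol below its start. The guess for the end minus the start, 4.0 kcal/mol, ended up 5.9 kcal/mol too high.

C6-H4 runs from 1.68 Å at the top to 1.16 Å at the finish. The forecast of 1.65 Å for C6-H4 at the saddle came out 0.03 Å too short. Co4-H4 is 1.47 Å at the outset, 1.48 Å at the top and 1.77 Å at the finish. For Co4-H4 at the saddle the forecast was 1.52 Å, 0.04 Å too long. Co4-C6 reads 2.08 Å at the top, against 2.03 Å at the outset and 2.21 Å at the finish. It is not drawn, but at the end H4 and C6 are still held by Co4, an agostic contact. C3-C6 passes from 1.40 Å through 1.41 Å at the top to 1.51 Å, and Co4-C3 goes from 2.05 Å at the top to 1.96 Å at the finish. Co4-C2 goes from 1.81 Å through 1.77 Å at the top to 1.75 Å. The angle C3-Co4-H4 measures 86° at the top, and at the top the angle Co4-H4-C6 comes to 82°. The alkene starts turned across the bond from Co4 to H4 and has not fully lined up at the transition state. On Co4, P1 starts beside H4, and at the end it still stands beside H4. One arrangement of the ligands was computed, and no other reactive group of the molecule was examined. Zero-point energy is not part of the electronic energies, while a hydrogen moves in this step. The calculation did not choose which carbon ends on cobalt; the drawing set it.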